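In `[H]/N=[CH:8]\[CH2:2][CH:7](O)[CH:3]=O>>O[CH:7]=[CH2:2].[H]/N=[CH:8]\[CH:3]=O`, C3-C8 has to form, and C7-C3 and C2-C8 have to break. Steps of two public data sets, computed anew, with the same pattern of forming, breaking and order-changing bonds between the same elements make up its class.

What is the reactant? It is one open chain of four carbons, running C8, C2, C7, C3, and no atom in any drawn structure carries a formal charge. C8 is the carbon of an imine: it bears a double bond to nitrogen, one hydrogen and its link to C2, and the nitrogen bears one hydrogen. C2 is a methylene group between C8 and C7. C7 is an alcohol carbon, with a hydroxyl group, one hydrogen and its links to C2 and C3. C3 is the carbon of an aldehyde, with a double bond to oxygen and one hydrogen.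

Which atoms take part? Four carbons do: C2, C3, C7 and C8. Each bond that changes runs between two of these carbons. The nitrogen and both oxygens remain on the carbons that hold them in the reactant, and no bond to hydrogen forms or breaks. At the saddle point the reacting atoms form a ring of four atoms.

What is new at the end? One molecule has become two. C7-C2 rises to a double bond, and the hydroxyl group on C7 makes this fragment vinyl alcohol, `C=CO`. The other fragment is `[H]/N=[CH:8]\[CH:3]=O`, where the new bond C3-C8 joins the imine carbon directly to the aldehyde carbon.

Counted from the minimum at the reactant end of the path: electronic energies, gas phase, geometries from B3LYP-D3(BJ)/def2-SVP throughout. Between B3LYP/def2-SVP and B3LYP-D3(BJ)/def2-SVP this step's barrier moves by -0.4 kcal/mol: from 83.3 kcal/mol to 82.9 kcal/mol. In its class, 413 steps computed alike, the same change comes to -0.5 kcal/mol in the median and to between -1.3 kcal/mol and +0.1 kcal/mol in eight of ten: this step lies inside that span. Between B3LYP/def2-SVP and B3LYP-D3(BJ)/def2-SVP the class's median move is small, -0.5 kcal/mol: on a next step of this class computed alike it is the allowance that counts: 0.8 kcal/mol around the barrier at B3LYP/def2-SVP with the median added, as in eight of ten or more of these steps. For this step the sum is 82.8 kcal/mol and the barrier at B3LYP-D3(BJ)/def2-SVP 82.9 kcal/mol: 0.1 kcal/mol apart, within the allowance; without the median added the miss is 0.4 kcal/mol; this step is itself among the 413 steps counted.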